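`C[C:1](C)=[C:2]=O.O=[C:4]=[CH:6]C(F)(F)F`

Two methyl groups sit on C1 of `C[C:1](C)=[C:2]=O`, and its neighbour C2 carries a doubly bonded oxygen. In `O=[C:4]=[CH:6]C(F)(F)F` a trifluoromethyl group and one hydrogen sit on C6, and its neighbour C4 carries a doubly bonded oxygen. Each partner holds a chain of carbon, carbon and oxygen joined by double bonds. Neither partner holds a ring.

The reaction as drawn is `C[C:1](C)=[C:2]=O.O=[C:4]=[CH:6]C(F)(F)F>>C[C:1]1(C)[C:2](=O)[C@@H:6](C(F)(F)F)[C:4]1=O`. As drawn, from left to right, this step is a [2+2] cycloaddition of two ketenes to a cyclobutane-1,3-dione.

Which bonds must change? C1 joins C4 and C2 joins C6: these are the two new bonds. C1-C2 drops to a single bond, and C6-C4 drops to a single bond. The oxygen atoms stay on C2 and C4, the methyl groups stay on C1, and the trifluoromethyl group stays on C6. No atom leaves: every atom of the two partners ends up in the drawn product. That product holds a ring of four carbon atoms, with the two carbonyl carbons across the ring from each other.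

What should the two partners do to each other, judging by these groups alone? The forecaster reasoned that the two methyl groups made C1 nucleophilic. It reasoned that the trifluoromethyl group made C4 strongly electrophilic and C6 a poor nucleophile. The natural pairing would be attack of C1 on C4. That attack should build up a charge-separated arrangement, and C6 would swing in to close onto C2 only once C1-C4 was substantially formed. From this the forecaster expected C1-C4 to change first and C2-C6 to change later, along a path in two distinguishable stages.

How high, and where on the path? The forecaster argued that the good match of the two partners should bring the barrier down. It expected a transition state in a central position, with C1-C4 well developed but incomplete and C2-C6 still long.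

Now the path itself, from the reactant end to the product end. Barriers are counted from the complex of the two partners; unless something else is named they are given in electronic energy, in the gas phase, at B3LYP-D3(BJ)/def2-SVP. Bond orders are Wiberg bond orders in the IAO basis. Near the start of the stretch, the distances C1-C4 and C2-C6 are the things to look at. 2% into the stretch of the path in which the bonds change, the electronic energy at B3LYP-D3(BJ)/def2-SVP in the gas phase stands at 7.5 kcal/mol above the complex of the two partners; C1-C4 is 2.47 Å long (bond order 0.11), C2-C6 is 2.95 Å long (0.00).

The next place to stop is the top of the climb. Where does the transition state lie? The transition state lies at 41% of the stretch of the path in which the bonds change. What do the same two carbon pairs look like at that point? 41% into the stretch of the path in which the bonds change, the electronic energy at B3LYP-D3(BJ)/def2-SVP in the gas phase stands at 15.7 kcal/mol above the complex of the two partners; C1-C4 is 1.69 Å long (bond order 0.70), C2-C6 is 2.55 Å long (0.16). C1-C4 is further along than C2-C6 at the transition state. The blind forecast that the transition state would be central holds: judged by how far the bond changes have come, the transition state is central.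

How high is this saddle point? The climb comes out as a barrier of 15.7 kcal/mol in electronic energy above the complex of the two partners at B3LYP-D3(BJ)/def2-SVP in the gas phase. Beside it stands a barrier of 16.3 kcal/mol in electronic energy above the complex of the two partners at ωB97M-V/def2-TZVP//B3LYP-D3(BJ)/def2-SVP in the gas phase. The blind forecast of 20.0 kcal/mol for the barrier in electronic energy above the complex of the two partners at B3LYP-D3(BJ)/def2-SVP in the gas phase came out 4.3 kcal/mol too high.

Do the two new bonds change together or one after the other? Each bond can be placed on the path by itself. C1-C4 is half changed at 28% of the stretch of the path in which the bonds change. C2-C6 is half changed at 60% of that stretch. The blind forecast that C1-C4 would change before C2-C6 along the path holds: along the path C2-C6 lags behind C1-C4. The shape of the path as a whole is the next matter: the forecast that the path would run in two stages does not hold: the path has a single stage.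

What remains of the stretch? Look once more at C1-C4 and C2-C6, now near its far edge. 99% into the stretch of the path in which the bonds change, the electronic energy at B3LYP-D3(BJ)/def2-SVP in the gas phase stands at 5.6 kcal/mol below the complex of the two partners; C1-C4 is 1.54 Å long (bond order 0.91), C2-C6 is 1.68 Å long (0.83). The point at 99% of that stretch is not the path's end: its energy stands 17.7 kcal/mol above the minimum at the product end of the path. The calculation gives a reaction energy of -23.3 kcal/mol in electronic energy between the minima at the two ends of the path at B3LYP-D3(BJ)/def2-SVP in the gas phase.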